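`N#C[C:3]#[N+:1][O-:2].CS[CH:4]=[CH2:6]>>CS[C@H:4]1[O:2][N:1]=[C:3](C#N)[CH2:6]1`

`CC[C:3]#[N+:1][O-:2].CS[CH:4]=[CH2:6]>>CC[C:3]1=[N:1][O:2][C@@H:4](SC)[CH2:6]1`

The two reactions shown share their class: either one, taken from left to right as drawn, is a 1,3-dipolar cycloaddition of a nitrile oxide to an alkene.

The single change between the two reactions is the group on C3: a cyano group in the cyano member, an ethyl group in the ethyl member. The left-hand side of each holds two molecules: a nitrile oxide, with C3 triple-bonded to N1, a positive charge on N1 and a negative charge on O2; and an alkene, with C4 double-bonded to C6, a methylthio group on C4 and C6 as the methylene end. The right-hand side of each holds one molecule, a ring of five atoms in the sequence C3, N1, O2, C4, C6. In both members, C3-C6 and O2-C4 are new bonds, C3-N1 drops to a double bond and C6-C4 drops to a single bond. No bond between labelled atoms is gone. The changed group stands directly on C3, an atom whose bonds change, on both sides: at the end of the nitrile oxide on the left, on a ring carbon on the right.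

Structures are not part of the comparison: reactants and products are those optimised at B3LYP-D3(BJ)/def2-SVP for both levels; a difference of 1.0 kcal/mol or less is too close to call; above that, the lower reaction energy is the more negative or less positive one; both reaction energies are defined alike: the difference between the separate, relaxed molecules of the two sides, with the left-hand side subtracted; gas phase and electronic energy are common to the four reaction energies. At M06-2X/def2-TZVP, -49.8 kcal/mol is computed as the reaction energy of the cyano member, -46.8 kcal/mol as that of the ethyl member, so that the cyano member lies 3.0 kcal/mol lower. The cyano member's reaction energy at ωB97M-V/def2-TZVP amounts to -53.9 kcal/mol, the ethyl member's to -50.8 kcal/mol: the cyano member is lower in reaction energy by 3.1 kcal/mol. Run the ethyl member's reaction forwards and the cyano member's backwards, on paper: the energy of that exchange is the ethyl member's reaction energy less the cyano member's. The shifts from M06-2X/def2-TZVP to ωB97M-V/def2-TZVP are -4.1 kcal/mol (the cyano member) and -4.0 kcal/mol (the ethyl member); the difference reads +3.0 kcal/mol at M06-2X/def2-TZVP and +3.1 kcal/mol at ωB97M-V/def2-TZVP and so changes by 0.1 kcal/mol. From 961 reactions of this class 865 pairs were formed and counted: a pair's difference changes by a median of 0.3 kcal/mol, against 4.3 kcal/mol for a reaction energy alone, both as sizes; in eight pairs out of ten the change is 0.7 kcal/mol or less; of 595 pairs with a lower member at M06-2X/def2-TZVP, that member is still the lower at ωB97M-V/def2-TZVP in 561, the other one in none, and the call is too close in 34; that count includes this pair. Given a further pair from this class, the difference at M06-2X/def2-TZVP serves as the estimate at ωB97M-V/def2-TZVP, to within 0.7 kcal/mol eight times out of ten; in 561 of the 595 ranked pairs the lower member stays the same; single reaction energies are shifted at least twice as much, 4.3 kcal/mol against 0.3 kcal/mol in the median; the accuracy of either level is not what these counts test. This pair: a change of 0.1 kcal/mol in the difference, within the 0.7 kcal/mol that covers eight pairs in ten; at M06-2X/def2-TZVP as at ωB97M-V/def2-TZVP, the lower reaction energy belongs to the cyano member.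

How often such an estimate holds was counted on some computed cases of the class; for further cases it may hold less often.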